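Start with the groups in `COC(OC)[C@@H]1C[C@H:5]2[CH:3]=[N:6][C@@H:4]1[N:2]=[N:1]2>>COC(OC)[C@@H]1C[CH:5]=[CH:3][N:6]=[CH:4]1.[N:1]#[N:2]`: C4, C5 and C3 each carry one hydrogen, N1, N2 and N6 carry none, the ring carbon bonded to C4 bears a dimethoxymethyl group, and C5 has a methylene carbon as its neighbour. The step drawn here, read from left to right, is a retro-Diels-Alder loss of dinitrogen from the bicyclic adduct of an azine and an alkene. What is the molecule on the left? It is a bicycle with C4 and C5 as its bridgeheads, joined by three bridges of two atoms each: N1 and N2 with a double bond between them, C3 and N6 with a double bond between them, and the two saturated carbons you have just met. What stands on the right? You have two molecules: `COC(OC)[C@H]1[CH:4]=[N:6][CH:3]=[CH:5]C1`, a six-membered ring with one nitrogen atom, and `[N:1]#[N:2]`, dinitrogen. Which bonds are gone? C5-N1 and N2-C4 break, and N1 and N2 stand apart from the bridgeheads as one molecule. Which bonds are new? You find no pair of atoms joined on the right that stood unbonded on the left. Instead, the orders change around the ring: C5-C3 rises to a double bond, C4-N6 rises to a double bond, N6-C3 drops to a single bond, and N1-N2 rises to a triple bond. Electronic energies in the gas phase are used throughout; one set of geometries, optimised at B3LYP-D3(BJ)/def2-SVP, serves both levels; each reaction energy is taken between the separate, relaxed molecules of the two sides. At B3LYP-D3(BJ)/def2-SVP this step's reaction energy is -30.1 kcal/mol; at ωB97M-V/def2-TZVP it is -33.1 kcal/mol, a shift of -3.0 kcal/mol. In this class, with 538 steps counted, the median shift is -3.1 kcal/mol and eight of ten fall between -3.6 kcal/mol and -2.4 kcal/mol; this step, one of those counted, lies inside that span. With a further step of this class in hand, take 3.1 kcal/mol off its reaction energy at B3LYP-D3(BJ)/def2-SVP to estimate the one at ωB97M-V/def2-TZVP; the margin is 0.7 kcal/mol (how far the span above reaches from its median); it is the shift's spread that the margin measures: how near either level comes to the true value is another matter. On this step: -30.1 kcal/mol less 3.1 kcal/mol gives -33.2 kcal/mol; the value computed at ωB97M-V/def2-TZVP is -33.1 kcal/mol; 0.1 kcal/mol apart, inside the margin.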